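How high is the barrier when this diazo compound adds across the nitroalkene, and how far does it shift from one setting of the calculation to another?

Begin with the groups that sit on the reacting atoms in the reaction as drawn, `[CH2:1]=[N+:5]=[N-:7].C[C:4]([N+](=O)[O-])=[CH2:6]>>C[C@@:4]1([N+](=O)[O-])[N:7]=[N:5][CH2:1][CH2:6]1`. One partner is a three-atom chain: C1 is a methylene carbon with two hydrogens, bonded to N5, and N5 is bonded to the terminal N7. As drawn, N5 bears a formal plus charge and N7 a formal minus charge. The other partner has a carbon-carbon double bond between C4 and C6. Its substitution is one-sided: C4 carries a methyl group and a nitro group, and C6 is a methylene end with two hydrogens.

Now compare the ends of the chain with the ends of the double bond. In the product C1 is bonded to C6 and N7 is bonded to C4, so the methylene end of the chain has joined the methylene end of the alkene, and the terminal nitrogen has joined the carbon that holds the nitro group. C1-C6 and N7-C4 are the two new bonds, and they form in the same step. C1-N5 drops to a single bond, and C6-C4 drops to a single bond. N5-N7 is drawn as a double bond on both sides of the arrow. At the transition state the reacting atoms C1, C6, C4, N7 and N5 form a ring of five atoms. The methyl and nitro groups stay on C4, which in the product holds four different neighbours: the methyl group, the nitro group, N7 and C6. The product as drawn has one configuration at C4, and its formal charges are those of the nitro group alone.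

No structure was relaxed in a solvent: each number there rests on single points at the gas-phase geometries and is set against the gas phase; energies are electronic, at B3LYP-D3(BJ)/def2-SVP, the barrier counted from the complex of the two partners; 0.5 kcal/mol or less counts as about the same. For this ring closure the calculation gives a barrier of 11.3 kcal/mol in the gas phase. With the conductor-like model, acetonitrile lowers the barrier by 3.5 kcal/mol; toluene lowers it by 1.7 kcal/mol. With SMD, acetonitrile lowers the barrier by 3.5 kcal/mol; toluene lowers it by 1.7 kcal/mol. For each solvent the two continuum models, the conductor-like one and SMD, give barriers within 0.5 kcal/mol of each other. Charges are IAO charges.

The labelled atoms are C1, N5 and N7 of the diazo compound and C4 and C6 of the nitroalkene; at them C1-C6 and N7-C4 form, and C1-N5 and C6-C4 drop to single bonds. At the transition state the labelled atoms bear 0.36 e less charge, signs aside, than at the reactant end of the path. In every 100 steps computed alike whose labelled atoms bear over 0.10 e less charge, signs aside, at the transition state, acetonitrile in the conductor-like model lowers the barrier in 31, raises it in 32 and leaves it about the same in 37: this step belongs to the 31 with the lower barrier; in SMD acetonitrile lowers this step's barrier.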